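What happens to the atoms in `CC(=O)[C:5]#[N+:2][O-:1].N#CC[N:4]=[CH2:9]>>CC(=O)[C:5]1=[N:2][O:1][CH2:9][N:4]1CC#N`, and how high is the barrier?

Two bonds have to be made, C5-N4 and O1-C9, and neither molecule has a bond that must be broken outright. The step drawn here, read from left to right, is a 1,3-dipolar cycloaddition of a nitrile oxide to an imine. One molecule, `CC(=O)[C:5]#[N+:2][O-:1]`, holds a chain of three atoms, C5, N2 and O1, with a triple bond C5-N2, a formal plus charge on N2 and a formal minus charge on O1. C5 bears an acetyl group, joined through its carbonyl carbon. The other molecule, `N#CC[N:4]=[CH2:9]`, has a double bond N4-C9. C9 is a bare methylene end, and N4 carries a methylene with a cyano group on it. The carbon end of the chain, C5, bonds to N4, and the oxygen end, O1, bonds to C9. C5-N2 drops to a double bond, and N4-C9 drops to a single bond. With no formal charge left on N2 or O1, the product `CC(=O)[C:5]1=[N:2][O:1][CH2:9][N:4]1CC#N` carries a new five-membered ring of C5, N2, O1, C9 and N4.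

On geometries from B3LYP-D3(BJ)/def2-SVP throughout: electronic energies in the gas phase, with barriers from the separated molecules. At M06-2X/def2-TZVP this step's barrier is 9.4 kcal/mol, at ωB97M-V/def2-TZVP 8.1 kcal/mol: a move by -1.3 kcal/mol. Among the 72 steps of its class computed alike the median move is -2.6 kcal/mol; between -3.3 kcal/mol and -1.7 kcal/mol lie eight of ten: this step lies over the upper end of that span. A next step of this class computed alike: its barrier at M06-2X/def2-TZVP plus the class's median, give or take 0.9 kcal/mol, is what to expect at ωB97M-V/def2-TZVP: it held in eight of ten or more of these steps. This step's own barriers, 9.4 kcal/mol at M06-2X/def2-TZVP and 8.1 kcal/mol at ωB97M-V/def2-TZVP, differ by 1.3 kcal/mol; the sum with the median, 6.8 kcal/mol, is 1.3 kcal/mol off, outside the allowance. This step is one of the 72 steps counted.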